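On seeing `C[C:5][O:6]C.C[SiH:7](C)C>>C[C@@H:5]([O:6]C)[Si:7](C)(C)C`, the forecaster thought at once of the lone pair on O6, which should feed the empty p orbital on C5. As drawn, from left to right, this step is an insertion of a singlet carbene into the Si-H bond of a hydrosilane. Partner A is `C[C:5][O:6]C`, which bears C5 and O6, and partner B is `C[SiH:7](C)C`, which bears H7 and Si7. C5 carries a methyl group and the methoxy oxygen O6, and Si7 carries three methyl groups and H7. Two bonds form, C5-Si7 and C5-H7, and Si7-H7 breaks.

The forecaster reasoned that this donation would make the carbene much less electrophilic and fairly stable. It argued that the silicon-hydrogen bond of the silane would be weak and hydridic, and that silicon would be large and polarizable. The forecaster pictured the empty orbital on C5 taking up H7 like a hydride while Si7 would still stand away from carbon at the saddle point. It judged that C5-H7 would be the tighter contact there and that C5-Si7 would stay well beyond its final length. The forecaster reasoned that trading one weak silicon-hydrogen bond for two strong bonds would be strongly exothermic, so the transition state should lie early. It expected the silicon-hydrogen bond to be moderately stretched there and the new carbon-silicon bond to be hardly started. The forecaster reasoned that the oxygen's stabilization of the carbene would be the main factor raising the barrier. It argued that filling the p orbital on C5 would give up part of that stabilization at a cost. The forecaster concluded that the weak silicon-hydrogen bond and the polarizable silicon should keep that cost low.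

The optimised structures come next, with the forming bonds in view. For the bond between carbon and silicon, the calculation has a C5-Si7 distance of 1.91 Å at the product end of the path and a C5-Si7 distance of 2.41 Å at the transition state. The forecast of 2.55 Å for C5-Si7 is 0.14 Å longer than the calculated value and counts as a hit. The carbon-hydrogen contact comes out with a C5-H7 distance of 1.11 Å at the product end of the path and a C5-H7 distance of 2.05 Å at the transition state. The forecast of 1.55 Å for C5-H7 is 0.50 Å shorter than the calculated value. The third bond belongs to the silane: the path starts with an Si7-H7 distance of 1.50 Å at the reactant end of the path and reaches an Si7-H7 distance of 1.53 Å at the transition state.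

How far each bond has come is a question of bond orders, and by bond order is meant the Wiberg bond order in the IAO basis, by charge the IAO charge, at B3LYP-D3(BJ)/def2-SVP. The three bonds in play carry a C5-Si7 bond order of 0.29 at the transition state, a C5-H7 bond order of 0.14 and an Si7-H7 bond order of 0.76. The carbon-oxygen bond of the methoxy group enters too, with a C5-O6 bond order of 1.39. Counted bond by bond, C5-Si7 has covered 34% of the way to its product bond order, C5-H7 has covered 15% of the way to its product bond order and Si7-H7 has covered 16% of the way to its product bond order. At the transition state, C5-H7 is less advanced than C5-Si7, and Si7-H7 and C5-H7 are about equally far along at the transition state. The forecaster's picture of C5 taking up H7 first does not hold: C5-Si7 is further along, and Si7-H7 less stretched, than expected. On average the three forming and breaking bonds stand at 22% of their change in bond order at the transition state. As for the place of the saddle point on the path, the blind forecast that the transition state would be early holds: the transition state is early.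

Charges come next, each atom at both points. The optimised structures set C5 with a charge of 0.00 e at the reactant end of the path beside C5 with a charge of 0.02 e at the transition state. For silicon the pair is Si7 with a charge of 0.96 e at the reactant end of the path and Si7 with a charge of 0.99 e at the transition state. For hydrogen it is H7 with a charge of -0.18 e at the reactant end of the path and H7 with a charge of -0.16 e at the transition state. Between the partners, partner A has given up 0.04 e of charge at the transition state, and partner B has taken up 0.04 e of charge at the transition state.

With bonds and charges in place, the energies can be taken up. Unless something else is named, an energy here is an electronic energy at ωB97M-V/def2-TZVP on geometries from B3LYP-D3(BJ)/def2-SVP in the gas phase, and a barrier is counted from the separated molecules. Among the frontier orbitals stand the HOMO of partner A at -5.2 eV at B3LYP-D3(BJ)/def2-SVP and the LUMO of partner A at -0.9 eV at B3LYP-D3(BJ)/def2-SVP. Across from them lie the HOMO of partner B at -8.3 eV at B3LYP-D3(BJ)/def2-SVP and the LUMO of partner B at 1.3 eV at B3LYP-D3(BJ)/def2-SVP. The gap from the HOMO of partner A to the LUMO of partner B at B3LYP-D3(BJ)/def2-SVP, 6.5 eV, is smaller than the gap from the HOMO of partner B to the LUMO of partner A at B3LYP-D3(BJ)/def2-SVP, 7.3 eV. The shapes at the saddle point have a price of their own. The electronic distortion energy of partner A at B3LYP-D3(BJ)/def2-SVP in the gas phase, 0.7 kcal/mol, is smaller than that of partner B, 6.8 kcal/mol. Once distorted, the partners meet with an electronic interaction energy of -9.6 kcal/mol between the two distorted partners at the transition state at B3LYP-D3(BJ)/def2-SVP in the gas phase. The step as a whole has a reaction energy in electronic energy between the separate, relaxed molecules of the two sides at ωB97M-V/def2-TZVP//B3LYP-D3(BJ)/def2-SVP in the gas phase that comes to -72.3 kcal/mol. The barrier itself comes in two forms. One is a barrier in electronic energy above the complex of the two partners at ωB97M-V/def2-TZVP//B3LYP-D3(BJ)/def2-SVP in the gas phase that comes to 3.7 kcal/mol. The other is a barrier in electronic energy above the separated molecules at ωB97M-V/def2-TZVP//B3LYP-D3(BJ)/def2-SVP in the gas phase that comes to -0.3 kcal/mol. The blind forecast of 7.0 kcal/mol for the barrier in electronic energy above the separated molecules at ωB97M-V/def2-TZVP//B3LYP-D3(BJ)/def2-SVP in the gas phase lies 7.3 kcal/mol over the calculated value. The minus sign means that the saddle point lies below the separated molecules, which first bind to a complex 4.0 kcal/mol below them.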